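`COC(=O)C[C:8](=[O:2])[CH2:9][SiH:3](C)C`

Notes on this step, reading the drawing: a dimethylsilyl group sits on the methylene carbon C9, and C9 sits next to the ketone carbon C8, which carries O2. The step as drawn: `COC(=O)C[C:8](=[O:2])[CH2:9][SiH:3](C)C>>COC(=O)C[C:8]([O:2][SiH:3](C)C)=[CH2:9]`. As drawn, from left to right, this step is a 1,3-shift of a silyl group from carbon to oxygen.

The reactant is an open chain with a methyl ester at one end, and one methylene group links the ester carbonyl carbon to the ketone carbon C8. That methylene is the third substituent on C8; the other two are O2, joined by a double bond, and C9. C9 bears two hydrogens, C8 and Si3. Si3 bears one hydrogen, two methyl groups and C9. O2 is bonded to C8 alone. The reacting atoms therefore lie along the path Si3, C9, C8, O2, and the two ends of that path are unbonded in the reactant.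

Neither molecule has a ring. The ester group carries no label and is drawn the same on both sides. The hydrogen and the two methyl groups on Si3 also stay attached to silicon throughout.

Four bonds change, all along that path. Si3-C9 breaks and Si3-O2 forms. C9-C8 rises to a double bond, and C8-O2 drops to a single bond. In the product, C9 is a terminal methylene carrying its two hydrogens, O2 bridges C8 and Si3, and C8 still holds the methylene that leads to the ester.

Counted from the reactant at its lowest located minimum: electronic energies, gas phase, geometries from B3LYP-D3(BJ)/def2-SVP throughout. Between B3LYP-D3(BJ)/def2-SVP and B3LYP-D3(BJ)/def2-TZVP this step's barrier moves by -1.7 kcal/mol: from 34.6 kcal/mol to 32.9 kcal/mol. In its class, 83 steps computed alike, the same change comes to -1.6 kcal/mol in the median and to between -2.1 kcal/mol and -1.2 kcal/mol in eight of ten: this step lies inside that span. Add the class's median to a barrier at B3LYP-D3(BJ)/def2-SVP: in eight of ten or more of these steps the sum lay within 0.5 kcal/mol of the barrier at B3LYP-D3(BJ)/def2-TZVP; on a next step of the class allow for as much. This step's own sum, 33.0 kcal/mol, misses its barrier at B3LYP-D3(BJ)/def2-TZVP by 0.1 kcal/mol: within the allowance; without the median added the miss is 1.7 kcal/mol; this step is itself among the 83 steps counted.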